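In `C[O:7][CH:4](O)[CH:8](N)[C:5]#N>>N/[CH:8]=[CH:4]/O.C[O:7][C:5]#N`, O7-C5 has to form, C8-C5 has to break and C4-O7 has to break. The bonds that change in this step: a carbon-oxygen bond forms, a carbon-carbon bond breaks, a carbon-oxygen bond breaks and a carbon-carbon single bond becomes a double bond; the members of its class, steps that start from one molecule, drawn from two public data sets and recomputed here, share this pattern. For the class it counts which bonds change and which of them share an atom, nothing else in the molecule; no member has more than 10 non-hydrogen atoms.

The reactant is one open-chain molecule with three carbons in a row, C4, C8 and C5. C4 is a hemiacetal carbon: it bears a hydrogen, a hydroxyl group and the methoxy oxygen O7. C8 is the middle carbon, with a hydrogen and an amino group. C5 is a cyano carbon, triply bonded to its nitrogen and singly bonded to C8. In the reactant O7 and C5 are linked only through C4 and C8, a chain of four atoms. O7-C5 is the new bond, and it joins the methoxy oxygen to the cyano carbon. C8-C5 breaks, which takes the cyano carbon off the chain, and C4-O7 breaks, which takes the methoxy oxygen off C4. At the saddle point the reacting atoms O7, C4, C8 and C5 form a ring of four atoms. The step gives two molecules from one. One is an amino enol: C4-C8 rises to a double bond, C4 now bears the hydroxyl group and a hydrogen, C8 the amino group and a hydrogen, and the two groups are drawn trans. The other is methyl cyanate, whose C5 now bears O7 in place of C8.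

B3LYP-D3(BJ)/def2-SVP for energies, geometries and harmonic frequencies alike, an ideal gas at 298.15 K and 1 atm; in this class one molecule passes through the saddle point, and barriers count from the minimum at the reactant end of the path. To reach a free energy of activation the electronic barrier is corrected for zero-point energy, for thermal enthalpy and, through minus the temperature times its change, for entropy. A correction of -2.4 kcal/mol leads from this step's barrier of 68.6 kcal/mol in electronic energy to 66.2 kcal/mol in free energy. By itself the entropy term is -0.1 kcal/mol: on one molecule's way to the saddle point, translation and nearly all rotation stay as they were. 325 steps counted for the class: a median correction of -2.8 kcal/mol, four in five between -4.6 kcal/mol and -1.5 kcal/mol; this step's correction lies inside that range. On a further step of the class take 2.8 kcal/mol off the electronic barrier and keep a margin of 1.8 kcal/mol: that held in at least four of five counted steps. What the median correction gives here, 65.8 kcal/mol, misses the computed 66.2 kcal/mol by 0.4 kcal/mol: inside the margin.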